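An imine group stands at one end of the chain and a hydroxyl group at the other, as drawn in `[H]/N=[CH:4]\[CH2:2][CH2:8][OH:9]>>[CH2:8]=[CH2:2].[H]/N=[CH:4]\[OH:9]`. In this step, as in every member of its class, a carbon-oxygen bond forms, a carbon-carbon bond breaks, a carbon-oxygen bond breaks and a carbon-carbon single bond becomes a double bond; the members are steps that start from one molecule, all from two public data sets and recomputed here. For the class it counts which bonds change and which of them share an atom, nothing else in the molecule; no member has more than 10 non-hydrogen atoms.

What is the starting molecule? It is one open chain of three carbons, `[H]/N=[CH:4]\[CH2:2][CH2:8][OH:9]`, with five non-hydrogen atoms in all. C4 is the imine carbon: it bears one hydrogen and a double bond to a nitrogen, and that nitrogen carries one hydrogen. C2 is a methylene group bonded to C4. C8 is another methylene group, bonded to C2 and to O9. O9 is the oxygen of the hydroxyl group and carries one hydrogen.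

Which bonds change? C4-O9 forms, between the hydroxyl oxygen and the imine carbon. C2-C4 breaks, and C8-O9 breaks. C8-C2 rises to a double bond.

Which atoms make up the ring at the saddle point? The reacting atoms C2, C4, C8 and O9 form a ring of four atoms there.

What comes out? Two molecules stand on the product side. One is ethene, `[CH2:8]=[CH2:2]`, with C8 and C2 as the two methylene ends of the new double bond. The other is `[H]/N=[CH:4]\[OH:9]`, with the hydroxyl group now on C4.

In this class one molecule passes through the saddle point; level, geometries and harmonic frequencies: B3LYP-D3(BJ)/def2-SVP; an ideal gas, 298.15 K, 1 atm; barriers count from the minimum at the reactant end of the path. To the electronic barrier are added the changes in zero-point energy and thermal enthalpy and the entropy term, which is minus the temperature times the change in entropy. -2.0 kcal/mol: that is the correction of this step, whose barrier is 75.5 kcal/mol in electronic energy and 73.5 kcal/mol in free energy. The class is counted over 325 steps: their median correction is -2.8 kcal/mol, and four in five of them fall between -4.6 kcal/mol and -1.5 kcal/mol; the step told here lies inside that range. An estimate for a further step of the class: its electronic barrier with 2.8 kcal/mol taken off, give or take 1.8 kcal/mol; at least four counted steps in five bear that out. On this step the rule predicts 72.7 kcal/mol, the calculation finds 73.5 kcal/mol, 0.8 kcal/mol away, inside the margin.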